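`FC(F)(F)C[C@:1]1([F:5])[N:8]=[N:9]1>>FC(F)(F)C[C:1][F:5].[N:8]#[N:9]` and `N#CC[C@:1]1([F:5])[N:8]=[N:9]1>>N#CC[C:1][F:5].[N:8]#[N:9]`.

Read from left to right, both reactions drawn here are of one class: each is a loss of dinitrogen from a diazirine to a carbene.

The single change between the two: the group on the methylene carbon, a trifluoromethyl group in the trifluoromethyl member, a cyano group in the cyano member. Nothing else in the drawings differs. Each reactant is a diazirine, a three-membered ring. Ring atoms are C1, N8 and N9, with a double bond between N8 and N9. C1 also carries F5 and the methylene carbon. Both members break the same two bonds, C1-N8 and C1-N9, and no new bond between separate atoms forms as drawn. The methylene carbon is bonded to C1, and the changed group stands on that carbon, two bonds from C1 and on no reacting atom. Products in both members: dinitrogen, made of N8 and N9 and drawn with a triple bond, and a carbene centred on C1, which keeps F5 and the methylene carbon.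

Which barrier is the lower is said only for gaps over 1.0 kcal/mol; both members' barriers are counted from the reactant at its lowest located minimum; every barrier below is an electronic energy in the gas phase; one set of geometries, from B3LYP-D3(BJ)/def2-SVP, serves both levels.

The trifluoromethyl member comes to a barrier of 37.2 kcal/mol at B3LYP-D3(BJ)/def2-SVP, the cyano member to one of 36.3 kcal/mol: 0.9 kcal/mol apart, and so too close to call.

For the trifluoromethyl member the barrier at ωB97M-V/def2-TZVP is 37.8 kcal/mol, for the cyano member it is 36.7 kcal/mol; the gap is 1.1 kcal/mol, and the lower barrier is the cyano member's.

With the change of level the trifluoromethyl member's barrier moves by +0.6 kcal/mol and the cyano member's by +0.4 kcal/mol: the gap (the cyano member's barrier less the trifluoromethyl member's) goes from -0.9 kcal/mol to -1.1 kcal/mol and so moves by 0.2 kcal/mol.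

Over 102 counted pairs, made of 78 reactions of this class, the same change of level moves a barrier by 0.6 kcal/mol in the median and a pair's gap by 0.6 kcal/mol, sizes without sign; eight of ten gaps move by 1.2 kcal/mol or less; the order that is called at B3LYP-D3(BJ)/def2-SVP, in 60 pairs, stands at ωB97M-V/def2-TZVP in 58, is turned round in none and is too close to call in 2; the count takes in this pair too.

If a further pair of this class is in question, the estimate of the gap at ωB97M-V/def2-TZVP is the gap at B3LYP-D3(BJ)/def2-SVP, to within 1.2 kcal/mol in eight cases of ten; a single barrier moves no further here than a gap: 0.6 kcal/mol in the median against 0.6 kcal/mol; how true either level is lies outside these numbers.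

Worked on this pair: a move of 0.2 kcal/mol, within the allowance of 1.2 kcal/mol; the order of the two is too close to call at B3LYP-D3(BJ)/def2-SVP and called at ωB97M-V/def2-TZVP, with the cyano member the lower.

How often such an estimate holds was counted on some computed cases of the class; for further cases it may hold less often.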